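Start with the bonds that form and break, and keep your eye on one hydrogen as you read this step. `[Rh+2:1]<-1<-2<-3<-4(<-[n:6]5c(cc(cc5-c5cccnc5)-c5ccc(o5)Cl)-c5csc[cH:3]5)(<-[cH]5[cH]1[cH]4[cH]3[cH-]52)[O:5]C(=[O:2])C>>[Rh+2:1]<-1<-2<-3<-45(<-[n:6]6c(cc(cc6-c6[c:3]5csc6)-c5ccc(o5)Cl)-c5cccnc5)(<-[O:5]=C(C)[OH:2])<-[cH]5[cH]1[cH]4[cH]2[cH-]35` By the drawing, Rh1-C3 and H3-O2 form, and C3-H3 breaks. The step is a carbon-hydrogen cleavage at rhodium in which a bound carboxylate takes the hydrogen. Read the acetate first: its central carbon carries a methyl group, O5 on the metal, and O2, which is double-bonded to that carbon and stands free of the metal at the start. Both energies and geometries were taken from OrbMol v2 (a neural network potential).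

What sits on the metal? At the start Rh1 carries cyclopentadienyl and acetate. Beside these, N6 of a pyridine ring sits on Rh1. That pyridine carries a second pyridine ring on one flank, a chlorofuran ring at the far end, and a thiophene ring on the other flank. C3 is the thiophene carbon next to the junction, and H3 sits on it. Once the step is over, a new ring runs through Rh1, N6, the pyridine carbon, the thiophene junction carbon and C3. O5 stays on Rh1 as the carbonyl oxygen of acetic acid. Nothing changes on the chlorofuran ring or the second pyridine ring, and the cyclopentadienyl ring stays on the metal throughout.

What does the drawing leave open? First, how far is C3 from the metal before anything happens? At the start C3 is within reach of Rh1, a contact that is not drawn. Next, what has to happen before this step begins? Opening the carboxylate chelate comes before this step and is not in the barrier. And what charge does the whole carry? The complex holds one positive charge in all, and no counterion was included.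

Now walk along the path. Where does the metal stand relative to the carbon? Rh1-C3 moves from 2.45 Å at the outset to 2.19 Å at the top and to 2.01 Å at the finish. What becomes of the hydrogen on its way across? At the outset C3-H3 is 1.08 Å, at the top 1.24 Å. At the top H3-O2 is 1.43 Å, at the finish 0.99 Å. What line does it travel along? The angle C3-H3-O2 is 170° at the top. Does O5 keep its place on the metal? At the top Rh1-O5 stands at 2.08 Å; it is 2.04 Å at the outset and 2.15 Å at the finish. How do the other atoms on Rh1 sit around C3? At the top the angle N6-Rh1-C3 is 80°, at the finish 79°. The angle O5-Rh1-C3 is 96° at the top.

Now for the energies. OrbMol v2 approximates ωB97M-V/def2-TZVPD, and a small network taught at this level on like steps corrected the electronic energies. Zero-point energy is left out of the electronic energies, while a hydrogen moves in this step. Energies are gas-phase electronic energy, counted from the starting form. This step has an activation barrier of 8.9 kcal/mol. The barrier is that of one starting conformer. And where does the path end? The second minimum sits 12.7 kcal/mol below the first.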